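I start where the forecaster started, with the drawn structures and nothing else. The forecaster pictured both hydrogen atoms of the small molecule going across a fragment of the ring in a single event. One hydrogen would go to the imine nitrogen. The other would go to the ring methylene carbon.

Let me fix the atoms for myself. The reaction is `[H]/[N:6]=[C:4]1/[O:7][CH2:9]1.[H][H]>>[NH2:6][C:4](=[O:7])[CH3:9]`. The ring has three members: C4, O7 and C9. N6 hangs outside it, doubly bonded to C4. In the product C9 is a methyl carbon and N6 carries two hydrogens. I read off the changes. C9-Ha forms. N6-Hb forms. Hb-Ha breaks. C9-O7 breaks, and the ring is gone. The reacting atoms close a ring of six atoms at the transition state.

Now the reasoning toward the barrier. The forecaster reasoned that the hydrogen molecule is reluctant to split when no metal helps. It expected a cyclic arrangement to allow good orbital alignment. The forecaster thought the nitrogen lone pair would be ready to accept a proton. It expected the opening of the small ring and the new carbonyl group to give a strong driving force, which should pull the barrier down. Its guess for the barrier would follow from these points.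

Next the geometry. The forecaster expected the new bond to nitrogen to be partly made at the saddle point. It reasoned that the ring carbon-oxygen bond should be loosened so that the carbon could take up its hydrogen and the oxygen could become the carbonyl oxygen. The forecaster judged that the bonds would be roughly midway between made and broken. It concluded that the transition state would be central.

That is the forecast. I move on to what the calculation gives. Names to begin with: partner A is `[H][H]`, which bears Ha and Hb, and partner B is `[H]/[N:6]=[C:4]1\[CH2:9][O:7]1`, which bears C4, N6, O7 and C9. I want the shape of the path next, and the path runs in one stage.

Geometry at the saddle point comes now. The calculation puts C9-Ha at 1.55 Å and N6-Hb at 1.84 Å and Hb-Ha at 0.89 Å and C9-O7 at 2.09 Å at the transition state. For reference, the ring bond starts with C9-O7 measuring 1.49 Å at the reactant end of the path. The bond to nitrogen ends with N6-Hb measuring 1.01 Å at the product end of the path.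

How far has each bond gone? One convention is needed here: bond orders are Wiberg bond orders in the IAO basis and charges are IAO charges, at B3LYP-D3(BJ)/def2-SVP. By that count, C9-O7 has made 67% of its change in bond order at the transition state, and N6-Hb has made 22% of its change in bond order. For the other two, C9-Ha has made 35% of its change in bond order, and Hb-Ha has made 42% of its change in bond order. Over the set, the four forming and breaking bonds have made 42% of their change in bond order on average. On the sequence, along the path C9-O7 changes before N6-Hb.

Where does charge go? The calculation finds that partner A has given up 0.14 e of charge at the transition state.

Now I need energies. The convention: energies are given in electronic energy at ωB97M-V/def2-TZVP//B3LYP-D3(BJ)/def2-SVP in the gas phase, unless something else is named, and a barrier is counted from the separated molecules. The calculation gives a 57.6 kcal/mol barrier in electronic energy above the separated molecules at ωB97M-V/def2-TZVP//B3LYP-D3(BJ)/def2-SVP in the gas phase. I ask which molecule pays for reaching that geometry. The calculation finds that the electronic distortion energy of partner B at B3LYP-D3(BJ)/def2-SVP in the gas phase, 42.1 kcal/mol, is larger than that of partner A, 5.3 kcal/mol. Between the deformed molecules it gives an electronic interaction energy of 3.2 kcal/mol between the two distorted partners at the transition state at B3LYP-D3(BJ)/def2-SVP in the gas phase.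

I go through the guesses one at a time. On the height: the blind forecast of 38.0 kcal/mol for the barrier in electronic energy above the separated molecules at ωB97M-V/def2-TZVP//B3LYP-D3(BJ)/def2-SVP in the gas phase came out 19.6 kcal/mol too low. On the bond to nitrogen: the blind forecast of 1.35 Å for N6-Hb at the transition state came out 0.49 Å too short. On the ring bond: the forecast of 1.85 Å for C9-O7 came out 0.24 Å too short. On the look of the saddle point: the blind forecast that the transition state would be central holds: the saddle point is central.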